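What is the barrier of the step `Fc1cccc([C@:2]23O[C@H:9]([CH:5]=[CH:3]2)[C:4](C(F)(F)F)=[C:8]3C(F)(F)F)c1>>Fc1cccc(-[c:2]2o[cH:9][cH:5][cH:3]2)c1.FC(F)(F)[C:4]#[C:8]C(F)(F)F`, and what does that number stand for?

As drawn, C2 carries the fluorophenyl group and the bridging oxygen, and C9 carries a hydrogen and the same oxygen. C4 and C8 each carry a trifluoromethyl group and share a double bond, while C3 and C5 share the other double bond of the bicycle. The bonds C2-C8 and C9-C4 break, C2-C3 and C5-C9 rise to double bonds, and C3-C5 drops to a single bond. C4-C8 becomes the triple bond of `FC(F)(F)C#CC(F)(F)F`, and the rest of the bicycle becomes `Fc1cccc(-c2ccco2)c1`.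

As drawn, from left to right, this step is a retro-Diels-Alder loss of an alkyne from a 7-oxanorbornadiene to a furan.

The forecaster reasoned that opening the bicycle and gaining the furan would pay back much of the cost of the two broken bonds. It reasoned that the trifluoromethyl groups would polarize those bonds and stabilize the emerging alkyne, but the latter premise is probably mistaken, as such groups destabilize a triple bond relative to a double bond. The forecaster thought the aryl group on C2 would stabilize the partial charge or radical character developing there. The forecaster expected these groups to bring the barrier down. The forecaster reasoned that the alkyne would be a high-energy product and that the furan would repay only part of the cost, so the step should stay uphill in electronic energy.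

What follows is electronic energy at ωB97M-V/def2-TZVP on geometries from B3LYP-D3(BJ)/def2-SVP in the gas phase wherever nothing else is named, with each barrier counted from the reactant at its lowest located minimum.

The saddle point stands at a barrier of 35.7 kcal/mol in electronic energy above the reactant at its lowest located minimum at ωB97M-V/def2-TZVP//B3LYP-D3(BJ)/def2-SVP in the gas phase. The blind forecast of 29.0 kcal/mol for the barrier in electronic energy above the reactant at its lowest located minimum at ωB97M-V/def2-TZVP//B3LYP-D3(BJ)/def2-SVP in the gas phase was 6.7 kcal/mol too low.

Zero-point energy is the first correction: going from electronic energy to electronic energy with zero-point energy at B3LYP-D3(BJ)/def2-SVP in the gas phase lowers the barrier, counted from the reactant at its lowest located minimum, by 2.0 kcal/mol. The saddle point then carries a barrier of 33.7 kcal/mol in electronic energy with zero-point energy above the reactant at its lowest located minimum at ωB97M-V/def2-TZVP//B3LYP-D3(BJ)/def2-SVP in the gas phase. Enthalpy is next, at a barrier of 34.2 kcal/mol in enthalpy above the reactant at its lowest located minimum at ωB97M-V/def2-TZVP//B3LYP-D3(BJ)/def2-SVP in the gas phase. The harmonic treatment of free energy arrives at a barrier of 32.8 kcal/mol in free energy (harmonic, 1 atm) above the reactant at its lowest located minimum at ωB97M-V/def2-TZVP//B3LYP-D3(BJ)/def2-SVP in the gas phase. The treatment of the low modes is the next choice, and it yields a barrier of 33.1 kcal/mol in free energy (low modes after Grimme, 1 atm) above the reactant at its lowest located minimum at ωB97M-V/def2-TZVP//B3LYP-D3(BJ)/def2-SVP in the gas phase.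

The standard state of a free energy for dissolved species is a reference concentration in moles per litre, in place of a reference pressure. Referred to that state, the calculation gives a barrier of 32.8 kcal/mol in free energy (harmonic, 1 M) above the reactant at its lowest located minimum at ωB97M-V/def2-TZVP//B3LYP-D3(BJ)/def2-SVP in the gas phase and a barrier of 33.1 kcal/mol in free energy (low modes after Grimme, 1 M) above the reactant at its lowest located minimum at ωB97M-V/def2-TZVP//B3LYP-D3(BJ)/def2-SVP in the gas phase.

A second starting point is the minimum at the reactant end of the path, which carries a barrier of 35.1 kcal/mol in electronic energy above the minimum at the reactant end of the path at ωB97M-V/def2-TZVP//B3LYP-D3(BJ)/def2-SVP in the gas phase.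

The path shows a reaction energy of 17.0 kcal/mol in electronic energy between the minima at the two ends of the path at ωB97M-V/def2-TZVP//B3LYP-D3(BJ)/def2-SVP in the gas phase. The step costs a reaction energy of 11.0 kcal/mol in electronic energy between the minima at the two ends of the path at B3LYP-D3(BJ)/def2-SVP in the gas phase. The step closes with a reaction energy of 23.6 kcal/mol in electronic energy between the separate, relaxed molecules of the two sides at ωB97M-V/def2-TZVP//B3LYP-D3(BJ)/def2-SVP in the gas phase. The blind forecast of 12.0 kcal/mol for the reaction energy in electronic energy between the separate, relaxed molecules of the two sides at ωB97M-V/def2-TZVP//B3LYP-D3(BJ)/def2-SVP in the gas phase was 11.6 kcal/mol too low.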